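`CC(=O)[CH:6]=[N+:5]=[N-:8].COC(=O)C[C:7]#[C:4]C`

The diazo carbon C6 carries one hydrogen and an acetyl group, and it is joined through N5 to the terminal nitrogen N8. Across the triple bond of the other molecule, C4 bears a methyl group, while C7 bears a methylene group that leads to a methyl ester group. With these labels, the step is written `CC(=O)[CH:6]=[N+:5]=[N-:8].COC(=O)C[C:7]#[C:4]C>>COC(=O)C[C:7]1=[C:4](C)[C@H:6](C(C)=O)[N:5]=[N:8]1`. The step drawn here, read from left to right, is a 1,3-dipolar cycloaddition of a diazo compound to an alkyne. Two bonds form, C6-C4 and N8-C7, and they close a ring of five atoms: C6, N5, N8, C7 and C4. C6-N5 drops to a single bond. In the drawn product, C6 is a saturated ring carbon that keeps its hydrogen and its acetyl group. C4 and C7 are joined by a ring double bond, and N5 and N8 by another.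

The forecaster reasoned that the acetyl group would pull electron density out of the dipole and make C6 a sluggish nucleophile. It reasoned that the alkyne would be electronically plain, with its ester group one carbon removed from the triple bond. Neither partner would be strongly activated toward the other, so the frontier gap should be wide. The barrier should therefore lie on the high side. The forecaster judged the change from triple bond and diazo unit to two new sigma bonds and an azo link to be strongly downhill. Lost conjugation between the acetyl group and C6 should trim that drive somewhat.

Unless something else is named, an energy here is an electronic energy at ωB97M-V/def2-TZVP on geometries from B3LYP-D3(BJ)/def2-SVP in the gas phase and a barrier is counted from the separated molecules. The calculation gives a 17.4 kcal/mol barrier in electronic energy above the separated molecules at ωB97M-V/def2-TZVP//B3LYP-D3(BJ)/def2-SVP in the gas phase. The blind forecast of 24.0 kcal/mol for the barrier in electronic energy above the separated molecules at ωB97M-V/def2-TZVP//B3LYP-D3(BJ)/def2-SVP in the gas phase proved 6.6 kcal/mol too high. Zero-point energy enters next, with an 18.8 kcal/mol barrier in electronic energy with zero-point energy above the separated molecules at ωB97M-V/def2-TZVP//B3LYP-D3(BJ)/def2-SVP in the gas phase. The enthalpy of activation is the difference in enthalpy between the saddle point and the separated molecules, with zero-point energy, thermal energy and the pressure-volume term included at both ends. For this quantity the saddle point stands at an 18.0 kcal/mol barrier in enthalpy above the separated molecules at ωB97M-V/def2-TZVP//B3LYP-D3(BJ)/def2-SVP in the gas phase. At B3LYP-D3(BJ)/def2-SVP in the gas phase, enthalpy in place of electronic energy moves the barrier, counted from the separated molecules, by 0.6 kcal/mol: the two values count as about the same. The step to free energy brings a 33.4 kcal/mol barrier in free energy (harmonic, 1 atm) above the separated molecules at ωB97M-V/def2-TZVP//B3LYP-D3(BJ)/def2-SVP in the gas phase. At B3LYP-D3(BJ)/def2-SVP in the gas phase, free energy (harmonic, 1 atm) in place of electronic energy raises the barrier, counted from the separated molecules, by 16.0 kcal/mol. Treating the low modes after Grimme leads to a 33.3 kcal/mol barrier in free energy (low modes after Grimme, 1 atm) above the separated molecules at ωB97M-V/def2-TZVP//B3LYP-D3(BJ)/def2-SVP in the gas phase. The other standard state appears in a 31.5 kcal/mol barrier in free energy (harmonic, 1 M) above the separated molecules at ωB97M-V/def2-TZVP//B3LYP-D3(BJ)/def2-SVP in the gas phase and in a 31.4 kcal/mol barrier in free energy (low modes after Grimme, 1 M) above the separated molecules at ωB97M-V/def2-TZVP//B3LYP-D3(BJ)/def2-SVP in the gas phase.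

The path shows a reaction energy of -38.4 kcal/mol in electronic energy between the minima at the two ends of the path at B3LYP-D3(BJ)/def2-SVP in the gas phase. The step has a reaction energy of -44.0 kcal/mol in electronic energy between the minima at the two ends of the path at ωB97M-V/def2-TZVP//B3LYP-D3(BJ)/def2-SVP in the gas phase. The ring closure has a reaction energy of -51.8 kcal/mol in electronic energy between the separate, relaxed molecules of the two sides at ωB97M-V/def2-TZVP//B3LYP-D3(BJ)/def2-SVP in the gas phase. The blind forecast of -42.0 kcal/mol for the reaction energy in electronic energy between the separate, relaxed molecules of the two sides at ωB97M-V/def2-TZVP//B3LYP-D3(BJ)/def2-SVP in the gas phase proved 9.8 kcal/mol too high.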